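`C[Si](C)(C)[C@H:6]1[CH:4]=[CH:2][O:1]1>>C[Si](C)(C)/[CH:6]=[CH:4]/[CH:2]=[O:1]`

`O=C[C@@H:6]1[CH:4]=[CH:2][O:1]1>>O=C/[CH:6]=[CH:4]/[CH:2]=[O:1]`

As drawn, from left to right, either reaction is a four-electron ring opening of a 2H-oxete.

What stays the same in both reactions is the ring: each reactant is a four-membered ring of one oxygen and three carbons, with one carbon-carbon double bond. In the trimethylsilyl member and the formyl member alike, its atoms run O1, C2, C4, C6 and back to O1, with the double bond between C2 and C4. As drawn, one bond breaks and none forms: O1-C6 breaks. In the same step, O1-C2 rises to a double bond, C4-C6 rises to a double bond and C2-C4 drops to a single bond. The one group that is changed stands on C6, an atom of the breaking bond: a trimethylsilyl group, attached through silicon, in the trimethylsilyl member, and a formyl group, attached through its carbonyl carbon, in the formyl member. The trimethylsilyl member gives an open-chain unsaturated aldehyde, with C2 as the aldehyde carbon and the trimethylsilyl group on C6. The formyl member gives an open-chain dialdehyde, with C2 as one aldehyde carbon and the formyl group on C6.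

The kind of energy and the medium stay the same throughout: electronic energy, in the gas phase; for either member a barrier is the height above the reactant at its lowest located minimum; no structure is optimised anew for either level: the geometries are those of B3LYP-D3(BJ)/def2-SVP; a gap is called only where it is larger than 1.0 kcal/mol. At B3LYP-D3(BJ)/def2-SVP one finds a barrier of 25.4 kcal/mol for the trimethylsilyl member and of 27.0 kcal/mol for the formyl member; between the two lies a gap of 1.6 kcal/mol, the trimethylsilyl member being the lower. At B3LYP-D3(BJ)/def2-TZVP, the trimethylsilyl member has a barrier of 23.0 kcal/mol and the formyl member one of 25.9 kcal/mol: the two lie 2.9 kcal/mol apart, and the trimethylsilyl member has the lower barrier. The barriers move by -2.4 kcal/mol for the trimethylsilyl member and by -1.1 kcal/mol for the formyl member between B3LYP-D3(BJ)/def2-SVP and B3LYP-D3(BJ)/def2-TZVP; the gap between the two, counted as the formyl member's barrier less the trimethylsilyl member's, changes from +1.6 kcal/mol to +2.9 kcal/mol, by 1.3 kcal/mol. Over 368 counted pairs, made of 264 reactions of this class, the same change of level moves a barrier by 1.8 kcal/mol in the median and a pair's gap by 0.3 kcal/mol, sizes without sign; eight of ten gaps move by 0.6 kcal/mol or less; where the gap is called at B3LYP-D3(BJ)/def2-SVP, in 296 pairs, the order holds at B3LYP-D3(BJ)/def2-TZVP in 291, turns in none and is too close to call in 5; the count takes in this pair too. As for a further pair of this class, take the gap at B3LYP-D3(BJ)/def2-SVP as the estimate of the gap at B3LYP-D3(BJ)/def2-TZVP, usually to within 0.6 kcal/mol; a barrier by itself moves by 1.8 kcal/mol in the median, at least twice as far as a gap (0.3 kcal/mol); none of these numbers says how accurate either level is. This pair's own move of the gap, 1.3 kcal/mol, lies beyond the 0.6 kcal/mol that covers eight cases of ten; and the order stands: the lower barrier is the trimethylsilyl member's at B3LYP-D3(BJ)/def2-SVP and at B3LYP-D3(BJ)/def2-TZVP.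

How often such an estimate holds was counted on some computed cases of the class; for further cases it may hold less often.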